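What is the barrier of this step at two levels of theory, where does it stand among the steps of its class, and what allowance does that give a next step of the class?

In `C[S@:5](=[O:3])[C:8]1(c2cccnc2)CCC[CH2:6]1>>C[S:5][OH:3].c1cncc([C:8]2=[CH:6]CCC2)c1`, S5 carries a methyl group and a double bond to O3, C8 carries S5 and a pyridyl group, and C6, a ring methylene carbon next to C8, carries H6. As drawn, from left to right, this step is a sulfoxide syn elimination. The reactant is a sulfoxide on a saturated five-membered carbocycle, in which C8 is a quaternary carbon, and three further methylene carbons complete the ring with C6. H6 passes from carbon to oxygen: the H6-O3 bond forms and the H6-C6 bond breaks. The C8-S5 bond also breaks, S5-O3 drops to a single bond, and C6-C8 rises to a double bond. The products are `C[S:5][OH:3]`, in which S5 bears the methyl group and a hydroxyl group made up of O3 and the former H6, and `[CH:6]1=[C:8](c2cccnc2)CCC1`, a cyclopentene in which C8 bears the pyridyl group and C6 bears one hydrogen.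

On geometries from B3LYP-D3(BJ)/def2-SVP throughout: electronic energies in the gas phase, with barriers from the reactant at its lowest located minimum. The barrier of this step: 21.3 kcal/mol at B3LYP-D3(BJ)/def2-SVP; 27.2 kcal/mol at B3LYP-D3(BJ)/def2-TZVP; the move, +5.9 kcal/mol. Computed alike, 121 steps of its class show a median move of +6.1 kcal/mol; eight of ten moves range from +5.0 kcal/mol to +7.2 kcal/mol: this step lies inside that span. For a next step computed alike, put the B3LYP-D3(BJ)/def2-TZVP barrier at the B3LYP-D3(BJ)/def2-SVP barrier plus the class's median, allowance 1.1 kcal/mol: eight of ten or more of the counted steps lay inside. This step itself: 21.3 kcal/mol at B3LYP-D3(BJ)/def2-SVP against 27.2 kcal/mol at B3LYP-D3(BJ)/def2-TZVP, 5.9 kcal/mol apart; with the median added 27.4 kcal/mol, 0.2 kcal/mol apart: within the allowance. This step is one of the 121 steps counted. With the geometries unchanged, a better level, ωB97M-V/def2-TZVP, gives this step a barrier of 36.1 kcal/mol.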